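What exactly happens at the atoms when this sulfine meets this alkyne?

Begin with what sits on the reacting atoms in the drawing, `CC(C)/[CH:6]=[S+:4]/[O-:3].CC[C:7]#[C:2]C>>CC[C:7]1=[C:2](C)[C@@H:6](C(C)C)[S:4][O:3]1`: C6 carries an isopropyl group and one hydrogen, C2 a methyl group, and C7 an ethyl group. As drawn, from left to right, this step is a 1,3-dipolar cycloaddition of a sulfine (a thiocarbonyl oxide) to an alkyne. This sulfine has two forms, and this step starts from the one with the larger group on carbon across from the oxygen; its barrier and reaction energy count from that form alone.

The sulfine is a chain of three atoms, C6, S4 and O3, with a double bond between C6 and S4, a formal positive charge on S4 and a formal negative charge on O3. The alkyne offers its triple bond, C2-C7, and neither of these two carbons bears hydrogen. The two ends of the chain meet the two alkyne carbons: two bonds form, C6-C2 and O3-C7. In the same step C6-S4 drops to a single bond, and C2-C7 becomes a double bond inside a drawn ring of five atoms, with C6, S4 and O3 as its other members. The formal charges on S4 and O3 are gone in the product. C6 is a stereocentre there, with four different neighbours: hydrogen, the isopropyl group, S4 and C2. The drawing gives it one configuration.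

The barriers told here are electronic energies, all at B3LYP-D3(BJ)/def2-SVP; every structure stays as optimised in the gas phase; a solvent model changes the energy alone; as its zero a barrier has the separated molecules. In the gas phase this step's barrier is 12.5 kcal/mol; in a conductor-like polarizable continuum model of acetonitrile it is 15.3 kcal/mol, and the shift is +2.8 kcal/mol. Looking at all 695 counted steps of this class, the median of the shifts is +3.1 kcal/mol, and +1.5 kcal/mol to +4.2 kcal/mol is the span of eight in ten; this step, itself counted, lies within that span. With a further step of the class in view, to get the barrier in the conductor-like model of acetonitrile, add 3.1 kcal/mol to the one in the gas phase; the margin on that is 1.6 kcal/mol, the farthest that the span runs from its median; the margin is on the shift alone, not on how true the continuum model is; with 1.6 kcal/mol of margin on 3.1 kcal/mol, eight cases of ten share the sign of the shift, while its size runs from +1.5 kcal/mol to +4.2 kcal/mol. With this step's own numbers the rule reads 12.5 kcal/mol plus 3.1 kcal/mol, or 15.6 kcal/mol, and the calculation in the conductor-like model of acetonitrile has 15.3 kcal/mol, so that 0.3 kcal/mol lies between the two, inside the margin; the barrier in the gas phase, left as it is, lies 2.8 kcal/mol from the value computed in the conductor-like model of acetonitrile. Oxidised sulfur needs a larger basis than def2-SVP. On the same geometries the more reliable ωB97M-V/def2-TZVP gives this step a gas-phase barrier of 23.0 kcal/mol.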